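Start with what the drawings alone allow. One partner, `[CH2:6]=[O+:1][O-:8]`, has three heavy atoms in a row: a methylene carbon C6, a central oxygen O1 that carries a formal positive charge, and a terminal oxygen O8 that carries a formal negative charge. The other partner, `C[C:3]1=[CH:5]CCCC1=O`, is a six-membered ring with a ketone in it. Its double bond lies between C3 and C5. C3 bears a methyl group and is directly joined to the carbonyl carbon; C5 bears one hydrogen and is joined to a ring methylene.

The product is `C[C@@:3]12C(=O)CCC[C@@H:5]1[CH2:6][O:1][O:8]2`. Reading it against the two partners, C6-C5 forms and O8-C3 forms. C6-O1 drops to a single bond, and C5-C3 drops to a single bond. The product holds a new five-membered ring with two neighbouring oxygen atoms in it, joined to the six-membered ring along a shared edge. The methyl group and the carbonyl carbon both end up on the carbon that receives oxygen. The computed transition state has the endo shape.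

What the drawings leave open has to be asked. How high is the barrier? Where on the path does the transition state lie? Do the two new bonds change side by side, or one after the other?

Two conventions are needed for any of this. For the energies, what follows is electronic energy at B3LYP-D3(BJ)/def2-SVP in the gas phase wherever nothing else is named, with each barrier counted from the complex of the two partners. For the bonds, charges are IAO charges and bond orders are Wiberg bond orders in the IAO basis.

How high, then? The saddle point of the path stands for a 1.4 kcal/mol barrier in electronic energy above the complex of the two partners at B3LYP-D3(BJ)/def2-SVP in the gas phase. On the same geometries, the second method yields a 2.5 kcal/mol barrier in electronic energy above the complex of the two partners at ωB97M-V/def2-TZVP//B3LYP-D3(BJ)/def2-SVP in the gas phase.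

Where is that saddle point? On the scale that measures the bond changes, the transition state comes at 21% of the stretch of the path in which the bonds change.

What do the two contacts look like just beyond it? The things to look at are the carbon-carbon distance, the oxygen-carbon distance, and the bond order of each: at 25% of the stretch of the path in which the bonds change the electronic energy at B3LYP-D3(BJ)/def2-SVP in the gas phase is 1.3 kcal/mol above the complex of the two partners, with C6-C5 at 2.27 Å (bond order 0.30), O8-C3 at 2.47 Å (0.16).

Two distances at a single place do not tell a sequence, so the question must be put to the whole course of the path. As for the sequence, along the path O8-C3 lags behind C6-C5.

What remains is the product end. There the same two distances are to be read again, along with the energy of the closed ring relative to the starting complex: at 99% of the stretch of the path in which the bonds change the electronic energy at B3LYP-D3(BJ)/def2-SVP in the gas phase is 44.2 kcal/mol below the complex of the two partners, with C6-C5 at 1.54 Å (bond order 0.97), O8-C3 at 1.55 Å (0.84).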